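`CCC[C@H:8]([CH2:9][CH:2]=[CH2:1])[CH:5]=[CH2:6]>>CCC/[CH:8]=[CH:5]\[CH2:6][CH2:1][CH:2]=[CH2:9]`

`c1ccc(O[C@@H:8]([CH2:9][CH:2]=[CH2:1])[CH:5]=[CH2:6])cc1>>c1ccc(O/[CH:8]=[CH:5]\[CH2:6][CH2:1][CH:2]=[CH2:9])cc1`

One class holds both reactions shown: taken from left to right as drawn, either one is a Cope rearrangement.

In the propyl member and the phenoxy member alike, the left-hand side holds an open chain of six carbon atoms, in the order C1, C2, C9, C8, C5, C6, with a double bond at each end, C1-C2 and C5-C6. The right-hand side of each holds an open chain of the same six atoms, now in the order C9, C2, C1, C6, C5, C8. The bond C1-C6 forms, joining the two terminal methylene carbons of the left-hand chain, and C9-C8 breaks. C2-C9 rises to a double bond, and C8-C5 rises to a double bond. C1-C2 drops to a single bond, and C5-C6 drops to a single bond. The one group that is changed stands on C8: a propyl group in the propyl member, joined to C8 through a carbon atom, and a phenoxy group in the phenoxy member, joined to C8 through its oxygen atom. On the left-hand side, C8 carries this group, a hydrogen atom, C9 and C5. The group therefore sits directly on an atom whose bonds change. On the right-hand side, the group is on C8 again, now a doubly bonded chain end, and C5 stands between C8 and the new bond at C6.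

Both reaction energies are defined alike: the difference between the reactant and the product, each at its lowest located minimum, with the left-hand side subtracted; the reaction energies compared are electronic ones, for the gas phase; lower means further towards the negative; at 1.0 kcal/mol or less apart, two reaction energies are too close to call; at neither level is a structure relaxed again: reactants and products stand as optimised at B3LYP-D3(BJ)/def2-SVP.

At B3LYP/def2-SVP the reaction energy of the propyl member is -1.3 kcal/mol and that of the phenoxy member -3.1 kcal/mol; the difference comes to 1.8 kcal/mol, and the lower value belongs to the phenoxy member.

Taken at B3LYP-D3(BJ)/def2-SVP, the reaction energy is -1.3 kcal/mol in the propyl member's case and -3.9 kcal/mol in the phenoxy member's: the phenoxy member is lower in reaction energy by 2.6 kcal/mol.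

The phenoxy member's reaction energy less the propyl member's equals the energy of an exchange on paper, in which the phenoxy member's reaction runs forwards and the propyl member's backwards.

The propyl member's reaction energy shifts by 0.0 kcal/mol between B3LYP/def2-SVP and B3LYP-D3(BJ)/def2-SVP; the phenoxy member's shifts by -0.8 kcal/mol; the difference between the two changes by 0.8 kcal/mol, from -1.8 kcal/mol to -2.6 kcal/mol.

From 192 reactions of this class 249 pairs were formed and counted: a reaction energy shifts by 1.2 kcal/mol in the median, a difference by 0.9 kcal/mol (sizes only); eight in ten differences change by 1.7 kcal/mol at most; of 201 pairs with a lower member at B3LYP/def2-SVP, that member is still the lower at B3LYP-D3(BJ)/def2-SVP in 160, the other one in 2, and the call is too close in 39; that count includes this pair.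

If a further pair from the class is to be judged, the difference at B3LYP/def2-SVP serves as the estimate at B3LYP-D3(BJ)/def2-SVP, to within 1.7 kcal/mol eight times out of ten; of the 201 ranked pairs the ranking survives in 160; single reaction energies are shifted more, but less than twice as much: 1.2 kcal/mol against 0.9 kcal/mol in the median; the accuracy of either level is not what these counts test.

This pair's own difference changes by 0.8 kcal/mol between the two settings, within the rule's 1.7 kcal/mol; the phenoxy member stays the lower member, at B3LYP/def2-SVP and at B3LYP-D3(BJ)/def2-SVP.

How often such an estimate holds was counted on some computed cases of the class; for further cases it may hold less often.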